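`CC(C)C[C@@H:5]([CH:6]=[CH2:4])[N+:3](C)(C)[O-:9]`

You have two bonds to account for here, C4-O9 and C5-N3, and the reaction as drawn carries both: `CC(C)C[C@@H:5]([CH:6]=[CH2:4])[N+:3](C)(C)[O-:9]>>CC(C)C/[CH:5]=[CH:6]\[CH2:4][O:9][N:3](C)C`.

As drawn, from left to right, this step is a [2,3]-Meisenheimer rearrangement of an allylic amine oxide.

What stands on the left? An amine oxide: N3 bears a formal positive charge and two methyl groups, O9 bears a formal negative charge and is bound to N3 alone, and the fourth bond from N3 goes to C5. C5 is a stereocentre with one hydrogen, an isobutyl group and a vinyl group, whose inner carbon is C6 and whose terminal methylene is C4. And on the right? A neutral hydroxylamine ether, with no formal charge on any atom, in which O9 links N3 to C4. Which bond is new? C4-O9 forms, joining the terminal carbon to the oxygen. Which is gone? C5-N3 breaks, and nitrogen is off the stereocentre. Where is the double bond? C4-C6 drops to a single bond and C6-C5 rises to a double bond. You now read C4 as a methylene group between O9 and C6, and C5 as an alkene carbon with one hydrogen and the isobutyl group. The new double bond is drawn cis, with the isobutyl group and C4 on the same side.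

One set of geometries, optimised at B3LYP-D3(BJ)/def2-SVP, serves both levels; reaction energies are differences between the reactant and the product, each at its lowest located minimum; the comparison is of electronic energies in the gas phase.

This step's reaction energy reads -16.3 kcal/mol at B3LYP-D3(BJ)/def2-SVP and -12.2 kcal/mol at ωB97M-V/def2-TZVP, a shift of +4.1 kcal/mol.

For this class (91 counted steps), shifts run from +1.3 kcal/mol to +4.1 kcal/mol in eight cases of ten, with a median of +3.3 kcal/mol; this step is among those counted and lies at the upper end of that span.

For a further step of this class, the class's rule gives that step's reaction energy at ωB97M-V/def2-TZVP as the one at B3LYP-D3(BJ)/def2-SVP plus 3.3 kcal/mol, give or take 2.0 kcal/mol, that span's farthest reach from its median; such a margin covers the move from one level to the other and says nothing of the error left at the second; the margin, 2.0 kcal/mol, is more than half of the median's 3.3 kcal/mol: the rule tells which way the reaction energy shifts rather than by how much.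

This step by the rule: -16.3 kcal/mol plus 3.3 kcal/mol comes to -13.0 kcal/mol, where ωB97M-V/def2-TZVP gives -12.2 kcal/mol; the difference, 0.8 kcal/mol, is inside the margin; the rule aside, 4.1 kcal/mol separates the value at B3LYP-D3(BJ)/def2-SVP from the value at ωB97M-V/def2-TZVP.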